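On one side of the reaction `[CH2:5]=[CH2:9].CN[CH:8]=O>>CN[C:8](=O)[CH2:9][CH3:5]` stand the two methylene ends of ethene, C5 and C9, each bearing two hydrogens; on the other stands the formyl carbon C8 of the amide, which carries H8, a doubly bonded oxygen and a nitrogen with a methyl group and one hydrogen. In this step a carbon-carbon bond forms, a carbon-hydrogen bond forms, a carbon-hydrogen bond breaks and a carbon-carbon double bond becomes a single bond; the steps of its class, steps that start from two molecules, taken from a public data set and computed anew, all share this pattern of bonds between the same elements. Membership goes by the changing bonds and by which of them share an atom, not by what else the molecules bear; the largest member has 10 non-hydrogen atoms. Ethene bears no substituent, and C5 and C9 differ by their labels alone. The second molecule is a formamide with a methyl group on nitrogen, and its reacting bond, C8-H8, joins the carbonyl carbon to the formyl hydrogen. H8 passes from C8 to C5: C8-H8 breaks and C5-H8 forms. In the same step C9-C8 forms, joining the carbonyl carbon to the other end of ethene, and C9-C5 drops to a single bond. At the saddle point C5, C9, C8 and H8 make up a ring of four atoms. New in the product, `[CH3:5][CH2:9][C:8](=O)NC`, is an ethyl group on the carbonyl carbon C8, with C9 as its methylene carbon and C5 as its methyl carbon, which now holds H8. Gas phase, electronic energies, barriers from the separated molecules; the geometries come from B3LYP-D3(BJ)/def2-SVP. Between M06-2X/def2-TZVP and ωB97M-V/def2-TZVP this step's barrier moves by +0.6 kcal/mol: from 72.4 kcal/mol to 73.0 kcal/mol. The class's own record, 86 steps computed alike: a median move of -0.3 kcal/mol, eight of ten from -1.8 kcal/mol to +0.8 kcal/mol: this step lies inside that span. The class's median move is small, -0.3 kcal/mol, so it is the allowance that counts; for a next step computed alike expect the barrier at ωB97M-V/def2-TZVP within 1.5 kcal/mol of its barrier at M06-2X/def2-TZVP plus the class's median: in the class itself that held for eight of ten or more of the steps. With nothing added this step's barriers at M06-2X/def2-TZVP and at ωB97M-V/def2-TZVP lie 0.6 kcal/mol apart; with the median added the sum reads 72.1 kcal/mol and misses by 0.9 kcal/mol: within the allowance; here the barrier at M06-2X/def2-TZVP taken as it is lies nearer than the sum. This step is itself among the 86 steps counted.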